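Let us begin with what the forecaster could see: the two structures, the bonds that change, the level, the medium and the question put to it. It could see no number from the calculation. We write the step on the board as it stood there: `C1CCC(/[CH:8]=[CH:3]/[O:1][CH2:2][C:9]#[CH:5])C1>>C1CCC([C@H:8]([CH:5]=[C:9]=[CH2:2])[CH:3]=[O:1])C1`. The step drawn here, read from left to right, is a propargyl Claisen-type [3,3]-sigmatropic rearrangement to an allene.

Let us read the left side along the chain. O1 is joined to C3 and to C2. C3 is double-bonded to C8, and C8 carries the cyclopentyl ring. C2 is joined to C9, and C9 is triple-bonded to C5, the end of the chain. On the right side C8 is joined to C5, and O1 has become the oxygen of an aldehyde. So C8-C5 forms and O1-C2 breaks. In the drawing C3-O1 rises to a double bond and C8-C3 drops to a single bond. C2-C9 rises to a double bond and C9-C5 drops to a double bond, which leaves an allene on C8. The reacting atoms O1, C2, C9, C5, C8 and C3 form a ring of six atoms at the transition state.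

Now the forecaster's reasoning. The forecaster reasoned that the linear alkyne would flatten this ring. The forecaster reasoned that the flattening would raise the barrier above that of the same shift with an alkene in place of the alkyne. The forecaster pictured a roughly synchronous transition state. The forecaster expected O1-C2 to be the shorter of the two partial bonds, since it would start out shorter and the oxygen end should lead. The forecaster reasoned that both partial bonds would stand about midway between their reactant and product values, and that the transition state would be central.

We turn to the calculation. The path has a single stage. A word on our energies: energies are given in electronic energy with zero-point energy at ωB97M-V/def2-TZVP//B3LYP-D3(BJ)/def2-SVP in the gas phase, unless something else is named, and a barrier is counted from the minimum at the reactant end of the path. Comparing the two ends, the calculation arrives at a reaction energy of -23.1 kcal/mol in electronic energy with zero-point energy between the minima at the two ends of the path at ωB97M-V/def2-TZVP//B3LYP-D3(BJ)/def2-SVP in the gas phase. For the climb between them it has a barrier in electronic energy with zero-point energy above the minimum at the reactant end of the path at ωB97M-V/def2-TZVP//B3LYP-D3(BJ)/def2-SVP in the gas phase that comes to 29.2 kcal/mol. The blind forecast of 30.0 kcal/mol for the barrier in electronic energy with zero-point energy above the minimum at the reactant end of the path at ωB97M-V/def2-TZVP//B3LYP-D3(BJ)/def2-SVP in the gas phase came out 0.8 kcal/mol too high, which counts as a hit.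

Next we take the lengths, beginning with the bond that breaks. O1-C2 sets out with an O1-C2 distance of 1.41 Å at the reactant end of the path. The optimised structure of the transition state has an O1-C2 distance of 1.79 Å at the transition state. The forecast of 1.92 Å for O1-C2 came out 0.13 Å too long, which counts as a hit.

Now the bond that forms. For C8-C5 the path ends with a C8-C5 distance of 1.52 Å at the product end of the path. The transition state has a C8-C5 distance of 2.20 Å at the transition state. On this bond, the forecast of 2.25 Å for C8-C5 came out 0.05 Å too long, which counts as a hit.

Lengths alone leave the rest of the ring untouched, so we bring in the electrons. Charges are IAO charges and bond orders are Wiberg bond orders in the IAO basis, at B3LYP-D3(BJ)/def2-SVP. The two drawn changes stand at a C8-C5 bond order of 0.33 at the transition state and an O1-C2 bond order of 0.53. Around the ring we write down a C3-O1 bond order of 1.35 and a C8-C3 bond order of 1.48. The alkyne side of the ring carries a C2-C9 bond order of 1.36 and a C9-C5 bond order of 2.44.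

The charges go on the board in pairs. On the oxygen we have -0.33 e on O1 at the reactant end of the path and -0.39 e on O1 at the transition state. Its former partner has -0.05 e on C2 at the reactant end of the path and -0.12 e on C2 at the transition state.

How far have the two bonds come? C8-C5 has covered 34% of the way to its product bond order, and O1-C2 has covered 45% of the way to its product bond order. The two forming and breaking bonds have made 39% of their change in bond order on average, and the calculation assigns a synchronicity of 0.86 at the transition state. As to the overall look of the transition state, the blind forecast that the transition state would be central does not hold: the saddle point is early.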